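`CC(=O)c1ccc([C:8]2=[C:10](Cl)[C:7](=[O:4])[C:2](=[O:5])[O:3]2)cc1`

A: What does changing the group on C8 from 4-acetylphenyl to 2-chlorophenyl do to the barrier for losing carbon monoxide from this ring?

B: Start with the drawings, `CC(=O)c1ccc([C:8]2=[C:10](Cl)[C:7](=[O:4])[C:2](=[O:5])[O:3]2)cc1` and `[O:5]=[C:2]1[O:3][C:8](c2ccccc2Cl)=[C:10](Cl)[C:7]1=[O:4]`. Both reactants are five-membered rings with two neighbouring carbonyl groups. Around the ring run O3, C2, C7, C10 and C8. C2 carries O5, C7 carries O4, C10 carries a chlorine, and C8 carries the aryl group that varies. In `CC(=O)c1ccc([C:8]2=[C:10](Cl)[C:7](=[O:4])[C:2](=[O:5])[O:3]2)cc1>>CC(=O)c1ccc([C:8]([C:10](Cl)=[C:7]=[O:4])=[O:3])cc1.[C-:2]#[O+:5]`, C2 leaves with O5 as carbon monoxide. The bonds O3-C2 and C2-C7 break, C2-O5 rises to a triple bond, O3-C8 rises to a double bond, C7-C10 rises to a double bond, and C10-C8 drops to a single bond. Neither breaking bond touches C8, the atom that bears the varied group, and C8 stands next to O3, which loses C2.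

The forecaster reasoned that the aryl group would act on the step through C8. It expected the para-acetyl group to have a slightly unfavourable effect on the barrier, because that group would drain the O3 lone pair that must push into C8 as the ring opens. The forecaster pictured the ortho chlorine forcing the aryl ring to twist out of the plane of the heterocycle. That twist should cost the reactant part of its conjugative stabilization, and the transition state should stay comparatively untouched. The forecaster concluded that the 2-chlorophenyl member would have the lower barrier. It reasoned that both effects sat remote from the breaking bonds, and it expected them to leave only a narrow gap.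

What follows is electronic energy at ωB97M-V/def2-TZVP on geometries from B3LYP-D3(BJ)/def2-SVP in the gas phase wherever nothing else is named, with each barrier counted from the reactant at its lowest located minimum. On the direction of the effect, the blind forecast that the 2-chlorophenyl member would have the lower barrier holds: the barrier in electronic energy above the reactant at its lowest located minimum at ωB97M-V/def2-TZVP//B3LYP-D3(BJ)/def2-SVP in the gas phase for the 4-acetylphenyl member, 32.6 kcal/mol, is higher than that for the 2-chlorophenyl member, 30.3 kcal/mol. The blind forecast of 1.5 kcal/mol for the gap by which the 2-chlorophenyl member would lie below the other, both barriers taken in electronic energy above the reactant at its lowest located minimum at ωB97M-V/def2-TZVP//B3LYP-D3(BJ)/def2-SVP in the gas phase, came out 0.8 kcal/mol too small, which counts as a hit. From one member to the other, the barrier in electronic energy above the reactant at its lowest located minimum at ωB97M-V/def2-TZVP//B3LYP-D3(BJ)/def2-SVP in the gas phase of the 2-chlorophenyl member lies 2.3 kcal/mol below that of the 4-acetylphenyl member.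

Now look inside the transition states, beginning at O3, the ring atom joined to C8, and going on to the bond between C2 and C7. The bond orders are of Wiberg's kind, in the IAO basis, at B3LYP-D3(BJ)/def2-SVP. The optimised structure has O3-C2 at 2.17 Å and C2-C7 at 2.15 Å at the transition state of the 4-acetylphenyl member. The other member comes with O3-C2 at 2.15 Å and C2-C7 at 2.12 Å at the transition state of the 2-chlorophenyl member. Within each member, one breaking bond can be set against the other: at the transition state of the 4-acetylphenyl member, C2-C7 is less advanced than O3-C2, and at the transition state of the 2-chlorophenyl member, C2-C7 is less advanced than O3-C2. Along the path, the transition state is late in both members. Across the pair, the two members are about the same in the O3-C2 distance, the mean share of their change in bond order that the two breaking bonds have made and the synchronicity, all at the transition state.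

What remains is where the step ends. Both reactions end at carbon monoxide plus a ketene carrying the aryl ketone, `CC(=O)c1ccc(C(=O)C(Cl)=C=O)cc1` and `O=C=C(Cl)C(=O)c1ccccc1Cl`. For that end point, the reaction energy in electronic energy between the separate, relaxed molecules of the two sides at ωB97M-V/def2-TZVP//B3LYP-D3(BJ)/def2-SVP in the gas phase for the 2-chlorophenyl member, 18.1 kcal/mol, is lower than that for the 4-acetylphenyl member, 20.1 kcal/mol.

A last look goes to the two barriers again: the barrier in electronic energy above the reactant at its lowest located minimum at B3LYP-D3(BJ)/def2-SVP in the gas phase for the 2-chlorophenyl member, 31.3 kcal/mol, is lower than that for the 4-acetylphenyl member, 35.0 kcal/mol.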